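`COC(=O)[CH:9]=[N+:3]=[N-:8].C[C:6]([N+](=O)[O-])=[CH2:1]`

Notes to self on this one. The ring to keep in view has five atoms, going round: C9, N3, N8, C1, C6. As drawn: `COC(=O)[CH:9]=[N+:3]=[N-:8].C[C:6]([N+](=O)[O-])=[CH2:1]>>COC(=O)[C@@H:9]1[N:3]=[N:8][CH2:1][C@@:6]1(C)[N+](=O)[O-]`.

As drawn, from left to right, this step is a 1,3-dipolar cycloaddition of a diazo compound to an alkene.

Read the partners off the drawing, one at a time. On the left, C9 carries one hydrogen and the methyl ester group, and a double bond joins it to N3, the nitrogen with the formal plus charge. N8 stands at the far end of that chain and holds the formal minus charge. On the right, C6 carries a methyl group and the nitro group, and a double bond joins it to C1, a methylene end.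

Now the drawn product. C9-C6 forms, and N8-C1 forms: those are the two new bonds, and they close the ring. So C9 ends up bonded to C6, the carbon with the nitro group, and N8 ends up bonded to the methylene end. C9-N3 drops to a single bond, and C6-C1 drops to a single bond. N3 and N8 carry no formal charge in the product. C9 and C6 both end up as drawn stereocentres, with the ester group on C9 and the methyl and nitro groups on C6.

What is open? How high is the climb, and where along the path does the transition state lie? Do the two new bonds change together or one after the other? And how much energy is still to come at the last place I look?

Conventions for all of this: barriers are counted from the complex of the two partners; unless something else is named they are given in electronic energy, in the gas phase, at B3LYP-D3(BJ)/def2-SVP. Also, by bond order is meant the Wiberg bond order in the IAO basis.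

The things to watch are the two distances that carry the new bonds, and the energy beside them: 27% into the stretch of the path in which the bonds change, the electronic energy at B3LYP-D3(BJ)/def2-SVP in the gas phase stands at 16.1 kcal/mol above the complex of the two partners; C9-C6 is 2.47 Å long (bond order 0.14), N8-C1 is 2.25 Å long (0.20).

Next, the top of the climb. The transition state comes at 47% of the stretch of the path in which the bonds change. Judged by how far the bond changes have come, the transition state is early. The climb comes out as a barrier of 20.3 kcal/mol in electronic energy above the complex of the two partners at B3LYP-D3(BJ)/def2-SVP in the gas phase. Beside it stands a barrier of 23.4 kcal/mol in electronic energy above the complex of the two partners at ωB97M-V/def2-TZVP//B3LYP-D3(BJ)/def2-SVP in the gas phase.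

Now the question of sequence, taken one new bond at a time. C9-C6 reaches half of its change at 57% of the stretch of the path in which the bonds change. N8-C1 reaches half of its change at 52% of that stretch. Along the path the bonds change in one stage.

The last place to look is the same pair of distances, on the far side of the top: 95% into the stretch of the path in which the bonds change, the electronic energy at B3LYP-D3(BJ)/def2-SVP in the gas phase stands at 8.7 kcal/mol below the complex of the two partners; C9-C6 is 1.72 Å long (bond order 0.86), N8-C1 is 1.57 Å long (0.94). At 95% of that stretch the path is not yet at its end: the energy there lies 7.2 kcal/mol above the minimum at the product end of the path. The calculation gives a reaction energy in electronic energy between the minima at the two ends of the path at B3LYP-D3(BJ)/def2-SVP in the gas phase that comes to -15.9 kcal/mol.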